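`C[C:1](C#N)=[N+:9]=[N-:3].COC[CH:4]=[S:2]`

We begin with the ring of five atoms in which the bonds change: C1, N9, N3, C4 and S2. Here is the whole step on the board: `C[C:1](C#N)=[N+:9]=[N-:3].COC[CH:4]=[S:2]>>COC[C@H:4]1[N:3]=[N:9][C@:1](C)(C#N)[S:2]1`. The step drawn here, read from left to right, is a 1,3-dipolar cycloaddition of a diazo compound to a thiocarbonyl group. Partner A is `C[C:1](C#N)=[N+:9]=[N-:3]`, which bears C1, N3 and N9, and partner B is `COC[CH:4]=[S:2]`, which bears S2 and C4.

Let us read the drawing. Two bonds form, C1-S2 and N3-C4. S2-C4 drops to a single bond. C1-N9 drops to a single bond as well. C1 carries a methyl group and a cyano group, while C4 carries a hydrogen and a methoxymethyl group. In the product, S2 bridges C1 and C4, and N3 stays bonded to N9.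

That leaves us with open questions. Do the two new bonds travel as a pair, or does one run out in front? Which partner hands charge to the other? What does each partner pay to reach the shape of the saddle point? And how high is that saddle point?

We start with the geometry. The calculation finds 2.49 Å for C1-S2 and 2.20 Å for N3-C4 at the transition state. The finished ring has C1-S2 at 1.86 Å at the product end of the path and N3-C4 at 1.47 Å.

To say how far each bond has come, we need a convention: charges are IAO charges and bond orders are Wiberg bond orders in the IAO basis, at B3LYP-D3(BJ)/def2-SVP. The optimised structure has C1-S2 with a bond order of 0.30 at the transition state and N3-C4 with a bond order of 0.32. On average the two forming bonds stand at 32% of their change in bond order, and the saddle point is early. What about the pair? The path runs in one stage, and along the path N3-C4 and C1-S2 change together.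

Now we turn to the flow of charge. Partner A has given up 0.13 e of charge at the transition state, and partner B has taken up 0.13 e of charge at the transition state. The frontier orbitals give us a second reading: the gap from the HOMO of partner B to the LUMO of partner A at B3LYP-D3(BJ)/def2-SVP, 3.5 eV, is smaller than the gap from the HOMO of partner A to the LUMO of partner B at B3LYP-D3(BJ)/def2-SVP, 4.6 eV.

Next come the energies, with one convention for all of them: unless the sentence names something else, read every energy as electronic energy at ωB97M-V/def2-TZVP on geometries from B3LYP-D3(BJ)/def2-SVP in the gas phase and every barrier as measured from the complex of the two partners. Bending each partner into its saddle-point shape has a price, and the electronic distortion energy of partner A at B3LYP-D3(BJ)/def2-SVP in the gas phase, 14.5 kcal/mol, is larger than that of partner B, 6.8 kcal/mol. Set against this price is an electronic interaction energy of -22.4 kcal/mol between the two distorted partners at the transition state at B3LYP-D3(BJ)/def2-SVP in the gas phase. The climb itself comes out as a 9.0 kcal/mol barrier at ωB97M-V/def2-TZVP//B3LYP-D3(BJ)/def2-SVP in the gas phase, in electronic energy, above the complex of the two partners. Beyond the saddle point the ring closes, and the step ends with a -30.7 kcal/mol reaction energy at ωB97M-V/def2-TZVP//B3LYP-D3(BJ)/def2-SVP in the gas phase, in electronic energy, between the minima at the two ends of the path.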